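How high is the barrier of this step, when one saddle point can be quoted as so many different numbers?

Begin with the groups in the drawing: `C[S:1]Cc1cccc(Cl)c1.C=C[CH2:2][Br:5]>>C=C[CH2:2][S@+:1](C)Cc1cccc(Cl)c1.[Br-:5]`. On the left, S1 carries a methyl group and a benzyl group, and the ring of that benzyl group has a chlorine in the meta position. C2 is a methylene carbon with a vinyl group on one side and Br5 on the other. S1-C2 forms and C2-Br5 breaks. On the right, S1 bears three carbon groups and a positive charge, and Br5 stands alone as bromide.

As drawn, from left to right, this step is a bimolecular alkylation of a sulfide by an alkyl halide to a sulfonium salt.

From these structures the forecaster reasoned that the sulfur lone pair would attack C2 from the back side. The forecaster judged the chlorine too remote to matter. The vinyl group should conjugate with C2 in the transition state, and that should ease the attack compared with a simple primary alkyl bromide. The forecaster reasoned that bromide would leave readily. The forecaster concluded that the barrier would be typical of a sulfide alkylation by an activated halide. The forecaster reasoned that the polar medium would strongly stabilise the separated ions, and it expected the step to run downhill.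

For the numbers ahead, barriers are counted from the separated molecules; unless something else is named they are given in electronic energy, in a conductor-like polarizable continuum model of acetonitrile, at ωB97M-V/def2-TZVP//B3LYP-D3(BJ)/ma-def2-SVP (with p functions on hydrogen); the geometries were optimised in that medium too.

Our starting point is a barrier in electronic energy above the separated molecules at ωB97M-V/def2-TZVP//B3LYP-D3(BJ)/ma-def2-SVP (with p functions on hydrogen) in a conductor-like polarizable continuum model of acetonitrile that comes to 14.9 kcal/mol. The blind forecast of 20.0 kcal/mol for the barrier in electronic energy above the separated molecules at ωB97M-V/def2-TZVP//B3LYP-D3(BJ)/ma-def2-SVP (with p functions on hydrogen) in a conductor-like polarizable continuum model of acetonitrile was 5.1 kcal/mol too high.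

Now we bring in the vibrations, one kind of energy at a time. Zero-point energy comes next, with a barrier in electronic energy with zero-point energy above the separated molecules at ωB97M-V/def2-TZVP//B3LYP-D3(BJ)/ma-def2-SVP (with p functions on hydrogen) in a conductor-like polarizable continuum model of acetonitrile that comes to 15.3 kcal/mol. Enthalpy then brings a barrier in enthalpy above the separated molecules at ωB97M-V/def2-TZVP//B3LYP-D3(BJ)/ma-def2-SVP (with p functions on hydrogen) in a conductor-like polarizable continuum model of acetonitrile that comes to 15.4 kcal/mol. The following kind of energy gives a barrier in free energy (harmonic, 1 atm) above the separated molecules at ωB97M-V/def2-TZVP//B3LYP-D3(BJ)/ma-def2-SVP (with p functions on hydrogen) in a conductor-like polarizable continuum model of acetonitrile that comes to 27.3 kcal/mol. Seen as a shift, going from electronic energy to free energy (harmonic, 1 atm) at B3LYP-D3(BJ)/ma-def2-SVP (with p functions on hydrogen) in a conductor-like polarizable continuum model of acetonitrile raises the barrier, counted from the separated molecules, by 12.4 kcal/mol.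

The treatment of low modes after Grimme gives each vibration an entropy between that of a harmonic oscillator and that of a free rotor, the softer the vibration the closer to the rotor, while zero-point energy and enthalpy stay harmonic. With that treatment the calculation has a barrier in free energy (low modes after Grimme, 1 atm) above the separated molecules at ωB97M-V/def2-TZVP//B3LYP-D3(BJ)/ma-def2-SVP (with p functions on hydrogen) in a conductor-like polarizable continuum model of acetonitrile that comes to 28.5 kcal/mol.

The standard state is the remaining choice. Moving to the other standard state, the harmonic treatment yields a barrier in free energy (harmonic, 1 M) above the separated molecules at ωB97M-V/def2-TZVP//B3LYP-D3(BJ)/ma-def2-SVP (with p functions on hydrogen) in a conductor-like polarizable continuum model of acetonitrile that comes to 25.4 kcal/mol. The low-mode treatment at that standard state yields a barrier in free energy (low modes after Grimme, 1 M) above the separated molecules at ωB97M-V/def2-TZVP//B3LYP-D3(BJ)/ma-def2-SVP (with p functions on hydrogen) in a conductor-like polarizable continuum model of acetonitrile that comes to 26.6 kcal/mol.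

Now keep the geometries and change only the electronic method. The barrier in electronic energy above the separated molecules in a conductor-like polarizable continuum model of acetonitrile, always with the saddle point and the minima on both sides as optimised at B3LYP-D3(BJ)/ma-def2-SVP (with p functions on hydrogen), comes to 5.0 kcal/mol at B3LYP-D3(BJ)/ma-def2-SVP (with p functions on hydrogen), 6.5 kcal/mol at B3LYP-D3(BJ)/def2-TZVP, 11.1 kcal/mol at PBE0-D3(BJ)/def2-TZVP and 14.9 kcal/mol at ωB97M-V/def2-TZVP.

Where does the step lead? The path ends with a reaction energy of -5.9 kcal/mol in electronic energy between the minima at the two ends of the path at ωB97M-V/def2-TZVP//B3LYP-D3(BJ)/ma-def2-SVP (with p functions on hydrogen) in a conductor-like polarizable continuum model of acetonitrile. The same path shows a reaction energy of -6.3 kcal/mol in electronic energy between the minima at the two ends of the path at B3LYP-D3(BJ)/ma-def2-SVP (with p functions on hydrogen) in a conductor-like polarizable continuum model of acetonitrile. The separated species show a reaction energy of -5.6 kcal/mol in electronic energy between the separate, relaxed molecules of the two sides at ωB97M-V/def2-TZVP//B3LYP-D3(BJ)/ma-def2-SVP (with p functions on hydrogen) in a conductor-like polarizable continuum model of acetonitrile. The blind forecast of -5.0 kcal/mol for the reaction energy in electronic energy between the separate, relaxed molecules of the two sides at ωB97M-V/def2-TZVP//B3LYP-D3(BJ)/ma-def2-SVP (with p functions on hydrogen) in a conductor-like polarizable continuum model of acetonitrile was 0.6 kcal/mol too high, which counts as a hit.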